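What can be trusted before any number? Only the drawing: `CC(C)Cn1c(=O)n(C)c(=O)c2nc(N(C)[C:2](=[O:6])[O:3][C:5](C)(C)[CH3:9])[nH]c21>>CC(C)Cn1c(=O)n(C)c(=O)c2nc(N(C)[C:2]([OH:6])=[O:3])[nH]c21.C[C:5](C)=[CH2:9]`. C2 is bonded to O6, O3 and a nitrogen that bears a methyl group and the fused ring system. O3 is bonded to C5, a carbon with three methyl groups, and one of these is C9 with its hydrogen H9. This is a loss of isobutene from a tert-butyl carbamate. Which bonds have to change? O6-H9 forms, while O3-C5 and C9-H9 break. C2-O6 becomes single, C2-O3 becomes double and C5-C9 turns into a double bond.

What should these groups do to the step? The forecaster reasoned that the nitrogen on C2 would donate into that carbon and make O6 a better proton acceptor. It reasoned that this should lower the barrier slightly. It thought that the electron-poor ring on the nitrogen would withdraw some of the lone pair and make the departing group better, and that the two effects would roughly offset. It assumed that the gas phase would offer no stabilisation of the charge separation. The forecaster guessed a barrier from these points. The forecaster pictured H9 between O6 and C9, and it expected the two distances to be about equal.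

A length at the transition state means little unless the reactant is known. The reactant has an O3-C5 separation of 1.47 Å in the path's first minimum and C9-H9 measuring 1.09 Å in the path's first minimum. The saddle point shows an O6-H9 length of 1.43 Å and O3-C5 at 2.26 Å and C9-H9 at 1.25 Å. The product has O6-H9 measuring 0.98 Å at the product end. The blind forecast of 1.33 Å for O6-H9 at the transition state was 0.10 Å too short. As for C9-H9, the guess of 1.30 Å for C9-H9 came out 0.05 Å too long.

Can lengths alone say how much bonding remains? The Wiberg bond orders stem from GFN2-xTB. The transition state carries a bond order of 0.16 for O3-C5 at the transition state, a bond order of 0.55 for C9-H9 and a bond order of 0.26 for O6-H9. Beside these stand a bond order of 1.31 for C2-O6, a bond order of 1.47 for C2-O3 and a bond order of 1.36 for C5-C9.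

What is the barrier? Gas-phase electronic energy is meant, counted from the minimum on the reactant side. The origin of the coordinates and energies is OrbMol v2, which is a neural network potential. The potential stands in for ωB97M-V in def2-TZVPD. A small network trained on like steps at the potential's target DFT level corrected the electronic energies. The calculation assigns this step a 41.5 kcal/mol barrier. The blind guess of 39.0 kcal/mol for the barrier lay 2.5 kcal/mol too low. And where does the step end? It closes with an energy of reaction of 14.2 kcal/mol, between the minima at either end, with the products together as one complex. The barrier belongs to one initial conformer. The electronic energies include no zero-point energy, while a hydrogen moves in this step. The drawing leaves out a hydrogen bond from a hydrogen on nitrogen to O6, present at all three points.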